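What sits on the reacting atoms? The reaction starts from `CC[N+:7](=[CH2:6])[O-:3]` and `C[C:1](C)=[CH:5]C(=O)C(F)(F)F`. In the first molecule C6 is a methylene end, doubly bound to N7, and N7 carries an ethyl group and O3, which bears the negative charge. In the second molecule C1 carries two methyl groups, C5 carries one hydrogen and the trifluoroacetyl group, and these two carbons share the double bond.

What must change? O3 and C6 each need a new bond to one of the alkene carbons, and there are two ways to pair them. If C6-C1 and O3-C5 form, the product is `CC[N:7]1[CH2:6][C:1](C)(C)[C@@H:5](C(=O)C(F)(F)F)[O:3]1`, with the trifluoroacetyl-bearing carbon at oxygen. If C6-C5 and O3-C1 form, the product is `CCN1C[C@@H](C(=O)C(F)(F)F)C(C)(C)O1`, with the trifluoroacetyl-bearing carbon at carbon. Each way comes as an endo and an exo path, and on all four the reacting atoms form a ring of five atoms at the transition state.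

What could be argued from the drawing alone? The forecaster reasoned that the trifluoroacetyl group would pull density out of the double bond and make C1 the electrophilic end. It reasoned that O3 would be the nucleophilic end of the dipole and would pair with C1. The forecaster expected that O3 would reach C1 more readily than C6 would. Both arguments should put the two paths with the trifluoroacetyl-bearing carbon at carbon below the two with it at oxygen. The forecaster judged that endo would cost more than any contact with the carbonyl would gain. The forecaster expected that exo would lie below endo in each pair.

A convention for the energies: the level is ωB97M-V/def2-TZVP//B3LYP-D3(BJ)/def2-SVP in the gas phase, the energies are given in electronic energy and a barrier is counted from the separated molecules, unless something else is named. The blind forecast that the barriers would rise in the order the exo trifluoroacetyl-bearing carbon at carbon path, the endo trifluoroacetyl-bearing carbon at carbon path, the exo trifluoroacetyl-bearing carbon at oxygen path and the endo trifluoroacetyl-bearing carbon at oxygen path does not hold: in rising order of the barrier in electronic energy above the separated molecules at ωB97M-V/def2-TZVP//B3LYP-D3(BJ)/def2-SVP in the gas phase: the endo trifluoroacetyl-bearing carbon at carbon path, 2.9 kcal/mol; the exo trifluoroacetyl-bearing carbon at carbon path, 5.8 kcal/mol; the endo trifluoroacetyl-bearing carbon at oxygen path, 10.7 kcal/mol; the exo trifluoroacetyl-bearing carbon at oxygen path, 11.9 kcal/mol.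

What do the forming bonds look like at each saddle point? Bond orders are Wiberg bond orders in the IAO basis and charges are IAO charges, at B3LYP-D3(BJ)/def2-SVP. The optimised structure shows 1.95 Å for C6-C1 and 2.40 Å for O3-C5 at the transition state of the endo trifluoroacetyl-bearing carbon at oxygen path, and at the transition state of the endo trifluoroacetyl-bearing carbon at oxygen path, O3-C5 is less advanced than C6-C1. The transition state of the endo trifluoroacetyl-bearing carbon at oxygen path is early. The exo path at oxygen has 1.94 Å for C6-C1 and 2.44 Å for O3-C5 at the transition state of the exo trifluoroacetyl-bearing carbon at oxygen path, and at the transition state of the exo trifluoroacetyl-bearing carbon at oxygen path, C6-C1 is further along than O3-C5. The transition state of the exo trifluoroacetyl-bearing carbon at oxygen path is early. With the atoms paired the other way, the exo path at carbon has 2.26 Å for C6-C5 and 1.91 Å for O3-C1 at the transition state of the exo trifluoroacetyl-bearing carbon at carbon path. The transition state of the exo trifluoroacetyl-bearing carbon at carbon path is central. The endo path at carbon has 2.33 Å for C6-C5 and 1.78 Å for O3-C1 at the transition state of the endo trifluoroacetyl-bearing carbon at carbon path, and at the transition state of the endo trifluoroacetyl-bearing carbon at carbon path, C6-C5 is less advanced than O3-C1. The transition state of the endo trifluoroacetyl-bearing carbon at carbon path is central.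

Which of the two paths at carbon does the calculation put in front? The endo trifluoroacetyl-bearing carbon at carbon path is favoured over the exo trifluoroacetyl-bearing carbon at carbon path, of the paths computed. By how much? The barrier in electronic energy above the separated molecules at ωB97M-V/def2-TZVP//B3LYP-D3(BJ)/def2-SVP in the gas phase of the endo trifluoroacetyl-bearing carbon at carbon path lies 2.9 kcal/mol below that of the exo trifluoroacetyl-bearing carbon at carbon path. Over all four paths the calculation comes to a range of 9.0 kcal/mol between the lowest and the highest value of the barrier in electronic energy above the separated molecules at ωB97M-V/def2-TZVP//B3LYP-D3(BJ)/def2-SVP in the gas phase in the series.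

What is there to compare at the four transition states? One atom to ask about is C6: in rising order of the charge on C6 at the transition state: the endo trifluoroacetyl-bearing carbon at oxygen path, -0.19 e, and the exo trifluoroacetyl-bearing carbon at oxygen path, -0.18 e, about the same; the exo trifluoroacetyl-bearing carbon at carbon path, -0.15 e, and the endo trifluoroacetyl-bearing carbon at carbon path, -0.14 e, about the same. Does the charge on C6 at the transition state go along with the barrier here?

Among the four paths, in every pair that differs in both, the lower barrier in electronic energy above the separated molecules at ωB97M-V/def2-TZVP//B3LYP-D3(BJ)/def2-SVP in the gas phase goes with the less negative charge on C6 at the transition state; in two further pairs the barrier differs though that charge does not.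

The products come next. In rising order of the reaction energy in electronic energy between the separate, relaxed molecules of the two sides at ωB97M-V/def2-TZVP//B3LYP-D3(BJ)/def2-SVP in the gas phase: the endo trifluoroacetyl-bearing carbon at carbon path, -32.6 kcal/mol, and the exo trifluoroacetyl-bearing carbon at carbon path, -32.6 kcal/mol, about the same; the exo trifluoroacetyl-bearing carbon at oxygen path, -28.8 kcal/mol, and the endo trifluoroacetyl-bearing carbon at oxygen path, -28.4 kcal/mol, about the same. Does the reaction energy go along with the barrier here?

Among the four paths, in every pair that differs in both, the lower barrier in electronic energy above the separated molecules at ωB97M-V/def2-TZVP//B3LYP-D3(BJ)/def2-SVP in the gas phase goes with the lower reaction energy between the separate, relaxed molecules of the two sides; in two further pairs the barrier differs though the reaction energy does not.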